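What exactly changes in this step, atom by atom: `COC[C@H]1[C@H](C(=O)OC)[C@H:8]2[N:5]=[N:9][C@@H:7]1[CH:3]=[N:2]2>>COC[C@H]1[C@H](C(=O)OC)[CH:8]=[N:2][CH:3]=[CH:7]1.[N:9]#[N:5]`?

The bonds to break are C7-N9 and N5-C8, and the bonds to build up are N9-N5, C7-C3 and C8-N2. As drawn, from left to right, this step is a retro-Diels-Alder loss of dinitrogen from the bicyclic adduct of an azine and an alkene.

Take the reactant, `COC[C@H]1[C@H](C(=O)OC)[C@@H:8]2[N:2]=[CH:3][C@H:7]1[N:9]=[N:5]2`, from its two bridgeheads, C8 and C7, each of which bears one hydrogen. Three bridges of two atoms run between them. One is the azo unit, with N5 double-bonded to N9, N5 attached to C8 and N9 attached to C7. The second is the imine unit, with C3 double-bonded to N2, N2 attached to C8 and C3 attached to C7; C3 bears one hydrogen and N2 bears none. The third is a pair of saturated carbons, each with one hydrogen: the one attached to C8 carries the methyl ester group, and the one attached to C7 carries the methoxymethyl group. Any two bridges and the bridgeheads make a six-membered ring.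

When C7-N9 and N5-C8 break, the azo bridge leaves as dinitrogen, `[N:9]#[N:5]`, in which N9-N5 rises to a triple bond. The product `COC[C@@H]1[CH:7]=[CH:3][N:2]=[CH:8][C@H]1C(=O)OC` is a single six-membered ring with N2 as its one nitrogen. In it C8-N2 rises to a double bond, N2-C3 drops to a single bond, and C7-C3 rises to a double bond, with C8 and C7 each bearing one hydrogen.

On geometries from B3LYP-D3(BJ)/def2-SVP throughout: electronic energies in the gas phase, with barriers from the reactant at its lowest located minimum. Between B3LYP-D3(BJ)/def2-SVP and B3LYP-D3(BJ)/def2-TZVP this step's barrier moves by -1.4 kcal/mol: from 8.2 kcal/mol to 6.8 kcal/mol. The 376 steps of its class computed alike show -1.3 kcal/mol in the median for that change, eight of ten between -1.5 kcal/mol and -1.1 kcal/mol: this step lies inside that span. What carries over to a next step computed alike is the barrier at B3LYP-D3(BJ)/def2-SVP plus the class's median, with an allowance of 0.2 kcal/mol, as an estimate of the barrier at B3LYP-D3(BJ)/def2-TZVP: it held in eight of ten or more of these steps. With nothing added this step's barriers at B3LYP-D3(BJ)/def2-SVP and at B3LYP-D3(BJ)/def2-TZVP lie 1.4 kcal/mol apart; once the median is added the distance is 0.1 kcal/mol (the sum: 6.9 kcal/mol): within the allowance. This step is itself among the 376 steps counted.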